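`Clc1ccccc1[C:6]#[N+:4][O-:1].C[C:3](C)=[CH2:7]`

The reacting atoms of this step belong to two small units, and each unit carries its substituents at one end. In one partner, C6 bears a phenyl ring with a chlorine atom on the ring carbon next to the point of attachment. C6 is triply bonded to N4, and N4 carries O1, which gives a chain of three atoms with a formal positive charge on N4 and a formal negative charge on O1. In the other partner, C3 bears two methyl groups and is double-bonded to C7, a methylene end with two hydrogens and no other substituent. The reaction as drawn is `Clc1ccccc1[C:6]#[N+:4][O-:1].C[C:3](C)=[CH2:7]>>C[C:3]1(C)[C:6](c2ccccc2Cl)=[N:4][O:1][CH2:7]1`. In the product C6 is bonded to C3, the carbon with the two methyl groups, and O1 is bonded to C7, the methylene carbon. The two ends of the three-atom chain have thus met the two ends of the double bond, and the product contains a ring of five atoms: C3, C6, N4, O1 and C7. Two bonds form in this step, C6-C3 and O1-C7. The C3-C7 double bond drops to a single bond. The C6-N4 triple bond becomes the double bond of the ring, and the formal charges on N4 and O1 are gone in the product. O1-N4 is drawn as a single bond on both sides. The chlorophenyl group stays on C6 and both methyl groups stay on C3, which has four carbon neighbours in the product: the two methyl carbons, C6 and C7. At the saddle point the reacting atoms form a ring of five atoms. How high is the barrier to this ring closure? Energies are electronic, at B3LYP-D3(BJ)/def2-SVP; the barrier is counted from the complex of the two partners; each number in a solvent rests on single points at the gas-phase geometries and is set against the gas phase; 0.5 kcal/mol or less counts as about the same. The calculation gives this ring closure a barrier of 20.2 kcal/mol in the gas phase. In acetonitrile the conductor-like model raises the barrier by 0.4 kcal/mol and SMD raises it by 0.5 kcal/mol: both count as about the same as in the gas phase. In toluene the conductor-like model raises the barrier by 0.2 kcal/mol and SMD raises it by 0.5 kcal/mol: both count as about the same as in the gas phase. In the conductor-like model the barrier comes out about the same in acetonitrile and in toluene: 0.2 kcal/mol apart. The charges are IAO charges. The labelled atoms are C6, N4 and O1 of the three-atom chain and C3 and C7 of the alkene: C6-C3 and O1-C7 form at them, C3-C7 drops to a single bond, and C6-N4 becomes a double bond. The labelled atoms bear 0.29 e less charge, whatever its sign, at the transition state than at the reactant end of the path. Take 100 steps computed alike whose labelled atoms bear over 0.10 e less charge, signs aside, at the transition state: acetonitrile in the conductor-like model lowers the barrier in 31 of them, leaves it about the same in 38 and raises it in 31; this step is among the 38 with about the same barrier; in SMD acetonitrile leaves this step's barrier about the same.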